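The forecaster reasoned from the drawn charges of the two molecules on our board. It pictured the carbanion carbon as a centre that could push electrons toward its methylene neighbour, and it thought that the methoxy group there could then leave. The forecaster judged the small carbonyl compound to be the best electrophile present, and it expected the ether oxygen to attack the carbonyl carbon. That new bond should be stretched yet genuine at the transition state, in the forecaster's view. The bond from the carbanion carbon to the carbonyl oxygen was expected to stay long there. The forecaster assumed that going from a charge-separated reactant to a neutral product would keep the barrier down. It thought that the loss of iminium conjugation and the changing of three bonds in one cyclic array would cost something. Weighing the mixed degree of bond making, the forecaster concluded that the transition state should be called central.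

Now let us write the reaction out with labels: `[O:3]=[CH2:9].C[O:6][CH2:7][C-:8]=[NH2+:5]>>C[O:6][CH2:9][O:3][C:8]([NH2:5])=[CH2:7]`. To fix the names, partner A is `C[O:6][CH2:7][C-:8]=[NH2+:5]`, which bears N5, O6, C7 and C8, and partner B is `[CH2:9]=[O:3]`, which bears O3 and C9. Reading the drawing, C8-O3 forms, C9-O6 forms, and C7-O6 breaks. The methoxy oxygen O6 moves from C7 to C9, and the product is `C=C(N)OCOC`.

We start with the geometry of the saddle point. The optimised structure has C8-O3 measuring 1.94 Å at the transition state. The forecast of 2.15 Å for C8-O3 is 0.21 Å longer than the calculated value. Across the array we find C9-O6 measuring 1.80 Å. For this second contact, the forecast of 1.85 Å for C9-O6 is 0.05 Å longer than the calculated value and counts as a hit. The bond that O6 gives up comes next, and here C9-O6 at the transition state, 1.80 Å, and C7-O6, 1.79 Å, are about the same. The mode that carries the system over the top has a single imaginary frequency of 563i cm-1, and of the stretching of the three forming and breaking bonds in the imaginary mode, C7-O6 makes up 48%.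

Next we ask what it costs to get there. As a convention for our board, energies are given in electronic energy at ωB97M-V/def2-TZVP//B3LYP-D3(BJ)/def2-SVP in the gas phase, unless something else is named, and a barrier is counted from the separated molecules. We split the climb into its parts, and the 37.7 kcal/mol of electronic energy to distort partner A, the 10.7 kcal/mol of electronic energy to distort partner B and the electronic interaction energy of -20.4 kcal/mol between them add up to the barrier of 28.0 kcal/mol in electronic energy above the separated molecules at B3LYP-D3(BJ)/def2-SVP in the gas phase. Moving through the methods, on the geometries optimised at B3LYP-D3(BJ)/def2-SVP, the saddle point's and those of the minima on both sides, the barrier in electronic energy above the separated molecules in the gas phase comes to 28.0 kcal/mol at B3LYP-D3(BJ)/def2-SVP, 36.2 kcal/mol at M06-2X/def2-TZVP and 34.5 kcal/mol at ωB97M-V/def2-TZVP. On the height itself, the blind forecast of 18.0 kcal/mol for the barrier in electronic energy above the separated molecules at ωB97M-V/def2-TZVP//B3LYP-D3(BJ)/def2-SVP in the gas phase lies 16.5 kcal/mol under the calculated value.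

What remains is how far the bonds have come at the top. One word on terms: by bond order is meant the Wiberg bond order in the IAO basis, by charge the IAO charge, at B3LYP-D3(BJ)/def2-SVP. In the computed bond orders, C8-O3 has made 37% of its change in bond order at the transition state. For the two bonds at O6, C9-O6 has made 47% of its change in bond order, and C7-O6 has made 46% of its change in bond order. Over all three, the three forming and breaking bonds have made 43% of their change in bond order on average. As to where the saddle point lies on the path, the blind forecast that the transition state would be central holds: the saddle point is central.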